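Which bonds have to be made and broken in `Cl[C:3](=[CH2:6])[CH:4]=[O:9].C1CO[CH:8]=[CH:5]C1>>Cl[C:3]1=[CH:4][O:9][C@@H:8]2OCCC[C@@H:5]2[CH2:6]1`, where C6 and C5, O9 and C8 stand apart on the left?

The step drawn here, read from left to right, is a hetero-Diels-Alder reaction of a heterodiene with an alkene.

What are the two reactants? The heterodiene is `[CH2:6]=[C:3](Cl)[CH:4]=[O:9]`, an aldehyde. Its carbon C4 carries one hydrogen and the double bond to O9, and the neighbouring C3 carries a chlorine atom and the double bond to the methylene end C6. The alkene is `[CH:5]1=[CH:8]OCCC1`, a ring of six atoms with one oxygen among them. Its double bond joins C5 and C8, each with one hydrogen; C8 is bonded to the ring oxygen and C5 to a ring methylene.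

What is new on the product side? C6-C5 forms and O9-C8 forms. The product is `Cl[C:3]1=[CH:4][O:9][C@@H:8]2OCCC[C@@H:5]2[CH2:6]1`, two six-membered rings that share C5-C8. The new ring runs through C3, C4, O9, C8, C5 and C6.

What is gone? No bond breaks outright. C6-C3, C4-O9 and C5-C8 each drop to a single bond, and C3-C4 rises to a double bond.

What do the reacting atoms carry in the product? C8 bears two oxygens, O9 and the oxygen of the old ring. C6 is a methylene between C3 and C5. C5 and C8 are drawn as stereocentres.

One set of geometries, optimised at B3LYP-D3(BJ)/def2-SVP, serves both levels; reaction energies are differences between the separate, relaxed molecules of the two sides; the energies are electronic, in the gas phase. At B3LYP/def2-SVP this step's reaction energy is -27.0 kcal/mol; at B3LYP-D3(BJ)/def2-SVP it is -34.5 kcal/mol: a shift of -7.5 kcal/mol. Within the class, over 174 counted steps, the same change of level shifts the reaction energy by -6.8 kcal/mol in the median, by -8.8 kcal/mol to -5.6 kcal/mol in eight of ten; among those counted, this step lies inside that span. With a further step of this class in hand, the class's rule gives its reaction energy at B3LYP-D3(BJ)/def2-SVP as the one at B3LYP/def2-SVP less 6.8 kcal/mol, with a margin of 2.0 kcal/mol, that span's farthest reach from its median; it is the shift's spread that the margin measures: how near either level comes to the true value is another matter. Worked on this step, -27.0 kcal/mol less 6.8 kcal/mol makes -33.8 kcal/mol; the calculation at B3LYP-D3(BJ)/def2-SVP has -34.5 kcal/mol, 0.7 kcal/mol away, inside the margin.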